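`CCC(=O)C[C@@:9]1([Cl:6])[N:7]=[N:1]1`

The carbon C9 of `CCC(=O)C[C:9]1([Cl:6])[N:7]=[N:1]1` carries a chlorine atom, Cl6, and a methylene group, and its other two bonds run to the nitrogen atoms N7 and N1; these three atoms make up a three-membered ring. Beyond the methylene group stands a ketone carbonyl carbon, which bears an ethyl group on its other side. Counted along the chain from the methyl end, the carbonyl carbon is the third carbon and C9 the fifth. The reaction as drawn is `CCC(=O)C[C@@:9]1([Cl:6])[N:7]=[N:1]1>>CCC(=O)C[C:9][Cl:6].[N:7]#[N:1]`. The step drawn here, read from left to right, is a loss of dinitrogen from a diazirine to a carbene. One molecule stands on the left of the arrow and two stand on the right, and neither side shows a formal charge. In the ring, N7 and N1 are joined by a double bond, and each of these nitrogen atoms is bonded to C9 and to the other nitrogen, with no further substituent. C9 bears no hydrogen. The C9-N7 bond breaks, and the C9-N1 bond breaks in the same step, so the ring opens and the carbon parts from the nitrogen pair. N7-N1 rises from a double bond to a triple bond. C9-Cl6 is drawn as a single bond on both sides of the arrow. No bond of the ethyl group, the carbonyl group or the methylene link changes. New on the right are `CCC(=O)C[C:9][Cl:6]`, in which C9 now bears two bonds, one to Cl6 and one to the methylene carbon, and the separate molecule `[N:7]#[N:1]`, which holds N7 and N1. Counted from the reactant at its lowest located minimum; in this class one molecule passes through the saddle point; all at B3LYP-D3(BJ)/def2-SVP, geometries and harmonic frequencies too, as an ideal gas at 298.15 K and 1 atm. From electronic to Gibbs free energy a barrier adds three changes: zero-point energy, thermal enthalpy, and entropy times minus the temperature. In electronic energy 35.6 kcal/mol, in free energy 32.5 kcal/mol: this reaction's correction comes to -3.1 kcal/mol. By itself the entropy term is -1.0 kcal/mol: on one molecule's way to the saddle point, translation and nearly all rotation stay as they were. 53 reactions of the class are counted: their median correction is -2.1 kcal/mol, and four of five run from -2.8 kcal/mol to -1.3 kcal/mol; here it lies under that range. A margin of 0.8 kcal/mol around the electronic barrier less 2.1 kcal/mol took in at least four in five of these reactions: keep it for a further reaction. Here: 33.5 kcal/mol with the median correction, 32.5 kcal/mol by the calculation: 1.0 kcal/mol apart, outside the margin.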